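`CC(=O)[C:5]1=[C:9](C)[CH2:1][S@@:3](=O)[O:2][CH2:7]1`

A: Take the ring of atoms in which the bonds change: C5, C9, C1, S3, O2 and C7, six atoms, closed by the link from C7 back to C5. In `CC(=O)[C:5]1=[C:9](C)[CH2:1][S@@:3](=O)[O:2][CH2:7]1`, C5 and C9 share the ring's double bond, C5 carries the acetyl group, C9 a methyl group, and S3 an oxygen outside the ring. C1 is a ring methylene joined to S3 and C9. C7 is a ring methylene joined to O2 and C5.

B: What does the reaction make of that ring?

A: As drawn, it runs `CC(=O)[C:5]1=[C:9](C)[CH2:1][S@@:3](=O)[O:2][CH2:7]1>>CC(=O)[C:5]([C:9](C)=[CH2:1])=[CH2:7].O=[S:3]=[O:2]`.

A: As drawn, from left to right, this step is a retro-hetero-Diels-Alder loss of sulfur dioxide from a sultine to a diene.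

B: Which bonds have to go, reading the drawing?

A: Two bonds break, C1-S3 and C7-O2. S3 and O2 are neighbours in the ring, so these two atoms leave as one fragment. That fragment is `O=[S:3]=[O:2]`, holding S3, O2 and the outer oxygen. The other fragment is the open chain `[CH2:1]=[C:9](C)[C:5](=[CH2:7])C(C)=O`, with the acetyl group still on C5 and the methyl group still on C9. O2-S3 rises to a double bond, C1-C9 and C5-C7 rise to double bonds, and C9-C5 drops to a single bond.

B: On what terms do we follow the path?

A: The setting, unless another is named: electronic energy, B3LYP-D3(BJ)/def2-SVP, the gas phase, with a barrier measured from the minimum at the reactant end of the path. Bond orders are Wiberg bond orders in the IAO basis.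

B: What do C1-S3 and C7-O2 look like on the way?

A: Watch the two distances at C1 and C7: once 26% of the stretch of the path in which the bonds change lies behind, the electronic energy at B3LYP-D3(BJ)/def2-SVP in the gas phase has come to 12.3 kcal/mol above the minimum at the reactant end of the path; C1-S3 measures 2.18 Å (bond order 0.55), C7-O2 measures 1.73 Å (0.67).

B: Do C7-O2 and C1-S3 change one after the other, or together?

A: Along the path C7-O2 and C1-S3 change together. The path has a single stage.

B: Where does the transition state lie?

A: The transition state comes at 42% of the stretch of the path in which the bonds change, and judged by how far the bond changes have come at the transition state, 54% on average (under 40% early, over 60% late), the transition state is central; the per cent of the stretch says where it lies on the way, which is another measure.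

B: How high does it stand?

A: The calculation finds a barrier that comes to 15.7 kcal/mol above the minimum at the reactant end of the path, in electronic energy at B3LYP-D3(BJ)/def2-SVP in the gas phase. Beside it stands a barrier that comes to 20.2 kcal/mol above the minimum at the reactant end of the path, in electronic energy at ωB97M-V/def2-TZVP//B3LYP-D3(BJ)/def2-SVP in the gas phase.

B: And past the transition state, what do C1 and C7 show?

A: The same two distances are the ones to read: once 96% of the stretch of the path in which the bonds change lies behind, the electronic energy at B3LYP-D3(BJ)/def2-SVP in the gas phase has come to 7.9 kcal/mol above the minimum at the reactant end of the path; C1-S3 measures 2.74 Å (bond order 0.11), C7-O2 measures 2.63 Å (0.05). The calculation arrives at a 6.0 kcal/mol reaction energy between the minima at the two ends of the path, in electronic energy at B3LYP-D3(BJ)/def2-SVP in the gas phase.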